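The bonds to be made and broken are read off the drawn step `C[C:9]#[N+:3][C-:7](C1OCCO1)[CH:1]=[CH2:5]>>C[C:9]1=[N:3][C:7](C2OCCO2)=[CH:1][CH2:5]1`. The step drawn here, read from left to right, is a 1,5-electrocyclisation of a C-vinyl nitrile ylide. The reactant has a formal positive charge on N3 and a formal negative charge on C7. N3 is triple-bonded to C9, which bears a methyl group, and singly bonded to C7. C7 bears the dioxolane ring, joined through the ring carbon between its two oxygens, and the vinyl group made up of C1 and C5, with C1 carrying one hydrogen and C5 as the methylene end. One bond forms, C9-C5, between the methylene end and the nitrile carbon, and no atoms part company. The C9-N3 triple bond becomes a double bond, C1-C5 drops to a single bond, and C7-C1 rises to a double bond. The product is a neutral five-membered ring of C9, N3, C7, C1 and C5, in which C5 is now a ring methylene and C9 bears the methyl group, the new bond and a double bond to N3. Both barriers count from the reactant at its lowest located minimum, at B3LYP-D3(BJ)/def2-SVP in the gas phase, with geometries and harmonic frequencies of that level; in this class one molecule passes through the saddle point. No vibration is ever at rest; what all of them keep at absolute zero is the zero-point energy, and its change enters the barrier. In electronic energy the barrier is 13.7 kcal/mol, with zero-point energy 13.1 kcal/mol: this step's correction comes to -0.6 kcal/mol. 73 of this class's steps give a median correction of -0.5 kcal/mol; their middle four fifths span -0.6 kcal/mol to -0.3 kcal/mol; the step told here lies at the lower end of that range. The rule to carry over: electronic barrier less 0.5 kcal/mol gives the barrier with zero-point energy, within 0.2 kcal/mol for at least four in five counted steps. Applied here the rule yields 13.2 kcal/mol, the calculation 13.1 kcal/mol; that leaves 0.1 kcal/mol, which is inside the margin.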